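In `CC1[CH:2]=[N:9][CH2:8][CH:1](C)N1` a methyl group and an amine nitrogen sit on C1, and its neighbour C8, a methylene carbon, is bonded to the imine nitrogen N9. The whole step is drawn as `CC1N[CH:1](C)[CH2:8][N:9]=[CH:2]1>>CC(N[CH2:1]C)[CH:2]=[N+:9]=[CH-:8]`. A carbon-hydrogen bond forms, a carbon-carbon bond breaks, a carbon-hydrogen bond breaks and a carbon-nitrogen single bond becomes a double bond: this step and the other members of its class, steps that start from one molecule, taken from two public data sets and computed anew, share this pattern of bonds. The sorting looks at the changing bonds and at which of them share an atom, at nothing beyond in the molecule; the members hold up to 10 non-hydrogen atoms. The reactant is a six-membered ring of four carbons and two nitrogens. Besides C1, C8 and N9 it holds C2 and a ring carbon with a second methyl group, and that carbon is bonded to both C2 and the amine nitrogen. C1 bears one hydrogen, and C8 bears two, one of them H8. N9 is joined to C2 by a double bond, and C2 bears one hydrogen. In the step C8-H8 breaks and H8 passes to C1, where C1-H8 forms. C1-C8 breaks in the same step, and the ring opens. C8-N9 rises to a double bond. The product `[CH-:8]=[N+:9]=[CH:2]C(C)N[CH2:1]C` is an open chain. C1 is now the methylene carbon of an ethyl group on the amine nitrogen, with the former H8 as its second hydrogen. N9 carries a formal positive charge between double bonds to C2 and C8, and C8, left with one hydrogen, carries a formal negative charge. Both barriers are electronic energies in the gas phase, counted from the minimum at the reactant end of the path, on geometries from B3LYP-D3(BJ)/def2-SVP. +9.9 kcal/mol: by so much this step's barrier moves from B3LYP-D3(BJ)/def2-SVP, 72.9 kcal/mol, to ωB97M-V/def2-TZVP, 82.8 kcal/mol. Of its class 94 steps are computed alike: for them that move has a median of +5.3 kcal/mol, and eight of ten lie between +0.8 kcal/mol and +9.3 kcal/mol: this step lies over the upper end of that span. What carries over to a next step computed alike is the barrier at B3LYP-D3(BJ)/def2-SVP plus the class's median, with an allowance of 4.5 kcal/mol, as an estimate of the barrier at ωB97M-V/def2-TZVP: of the steps counted, eight of ten or more bear that out. If nothing is added, this step's barrier at B3LYP-D3(BJ)/def2-SVP is 9.9 kcal/mol off the one at ωB97M-V/def2-TZVP; the sum with the median, 78.2 kcal/mol, is 4.6 kcal/mol off, outside the allowance. This step is one of the 94 steps counted.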